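Question: what is meant by the barrier for loss of dinitrogen from `[CH:3]1=[CH:5][CH2:6][N:7]=[N:2][CH2:8]1`, and what values does it take?

As drawn, the reactant is a six-membered ring. The azo unit N2-N7 is flanked by two unsubstituted methylene groups, C8 on N2 and C6 on N7, and these are joined through the alkene carbons C3 and C5. On the way to `[CH2:8]=[CH:3][CH:5]=[CH2:6]` and `[N:7]#[N:2]`, C6-N7 breaks and C8-N2 breaks. C6-C5 rises to a double bond and C3-C8 rises to a double bond, while C5-C3 drops to a single bond.

The forecaster reasoned that the leaving fragment governs the energetics. It reasoned that the gain of a nitrogen-nitrogen triple bond should outweigh the cost of two carbon-nitrogen single bonds, and that the conjugated diene should add to a strongly negative reaction energy. The forecaster expected the nitrogen-nitrogen bond to be strengthening while the carbon-nitrogen bonds are only partly stretched. The barrier should therefore stay below that of a hydrocarbon analogue. The forecaster thought that the unsubstituted methylene groups would offer no extra stabilisation of the breaking bonds.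

To fix the convention: the level is ωB97M-V/def2-TZVP//B3LYP-D3(BJ)/def2-SVP in the gas phase and the energies are given in electronic energy, unless something else is named; a barrier is counted from the reactant at its lowest located minimum. For this saddle point the calculation finds a 12.5 kcal/mol barrier in electronic energy above the reactant at its lowest located minimum at ωB97M-V/def2-TZVP//B3LYP-D3(BJ)/def2-SVP in the gas phase. On the height of the climb, the blind forecast of 24.0 kcal/mol for the barrier in electronic energy above the reactant at its lowest located minimum at ωB97M-V/def2-TZVP//B3LYP-D3(BJ)/def2-SVP in the gas phase lies 11.5 kcal/mol over the calculated value. The blind forecast of -48.0 kcal/mol for the reaction energy in electronic energy between the separate, relaxed molecules of the two sides at ωB97M-V/def2-TZVP//B3LYP-D3(BJ)/def2-SVP in the gas phase lies 11.0 kcal/mol under the calculated value.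

Next, the kind of energy is varied. With vibrations included, going from electronic energy to electronic energy with zero-point energy at B3LYP-D3(BJ)/def2-SVP in the gas phase lowers the barrier, counted from the reactant at its lowest located minimum, by 1.7 kcal/mol. For the thermal step, going from electronic energy to enthalpy at B3LYP-D3(BJ)/def2-SVP in the gas phase lowers the barrier, counted from the reactant at its lowest located minimum, by 1.5 kcal/mol. The free-energy value comes out as a 10.8 kcal/mol barrier in free energy (harmonic, 1 atm) above the reactant at its lowest located minimum at ωB97M-V/def2-TZVP//B3LYP-D3(BJ)/def2-SVP in the gas phase. Treating the low modes differently leaves a 10.8 kcal/mol barrier in free energy (low modes after Grimme, 1 atm) above the reactant at its lowest located minimum at ωB97M-V/def2-TZVP//B3LYP-D3(BJ)/def2-SVP in the gas phase. The standard state of a free energy for a dissolved species is a fixed reference concentration of one mole per litre in place of a reference pressure. In that state the result is a 10.8 kcal/mol barrier in free energy (harmonic, 1 M) above the reactant at its lowest located minimum at ωB97M-V/def2-TZVP//B3LYP-D3(BJ)/def2-SVP in the gas phase.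

Then the level of theory is varied: keeping the structures of the saddle point and of the minima on both sides as B3LYP-D3(BJ)/def2-SVP gave them, the barrier in electronic energy above the reactant at its lowest located minimum in the gas phase is 9.3 kcal/mol at B3LYP-D3(BJ)/def2-SVP, 12.0 kcal/mol at M06-2X/6-31G(d), 11.9 kcal/mol at PBE0-D3(BJ)/def2-TZVP, 14.9 kcal/mol at ωB97X-D/def2-SVP and 12.5 kcal/mol at ωB97M-V/def2-TZVP. Among the shifts, in electronic energy in the gas phase, the change from B3LYP-D3(BJ)/def2-SVP to ωB97X-D/def2-SVP//B3LYP-D3(BJ)/def2-SVP raises the barrier, counted from the reactant at its lowest located minimum, by 5.6 kcal/mol.

Finally the medium is changed. For the one solvent, going from the gas phase to the SMD (solvation model based on density) continuum model of toluene at B3LYP-D3(BJ)/def2-SVP, in electronic energy, raises the barrier, counted from the reactant at its lowest located minimum, by 1.7 kcal/mol. For the other, going from the gas phase to the SMD (solvation model based on density) continuum model of acetonitrile at B3LYP-D3(BJ)/def2-SVP, in electronic energy, raises the barrier, counted from the reactant at its lowest located minimum, by 2.9 kcal/mol.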